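Question: for the double hydrogen transfer `N=[C:9]=[CH2:6].O[CH2:3][CH3:5]>>[H]/N=[CH:9]/[CH3:6].O[CH:3]=[CH2:5]`, what would one forecast from the structures alone for the barrier, for the position of the transition state and for the two bonds to H5, and what does the calculation give?

The forecaster pictured the step as a transfer of two hydrogens between the partners with no intermediate. It reasoned that both hydrogens leave carbon-hydrogen bonds that nothing activates, so the barrier should be high, though that premise is mistaken for the bond at C3, which the adjacent oxygen activates. The forecaster thought that the only help would come from the hydroxyl group on C3. It reasoned that turning the alcohol into its enol should cost energy, but that saturating the cumulated double bond should release more, so the step as a whole was expected to release energy. The forecaster concluded that a step that releases energy and is demanding in itself should have a central transition state. For H5 the forecaster expected the bond to C5 to be stretched beyond a normal carbon-hydrogen length. It expected the new bond to C9 to be somewhat longer than a finished one.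

The drawn structures say this much. The reactants are `N=[C:9]=[CH2:6]` and `O[CH2:3][CH3:5]`, the products `[H]/N=[CH:9]/[CH3:6]` and `O[CH:3]=[CH2:5]`. H3-C3 breaks and H5-C5 breaks in the alcohol. C6-H3 forms and C9-H5 forms on the other partner. C3-C5 rises to a double bond, and C6-C9 drops to a single bond. The six reacting atoms, C3, H3, C6, C9, H5 and C5, make up a ring at the transition state.

The saddle point and the energies are the RGD1 data set's: electronic energies at B3LYP-D3/TZVP in the gas phase, each side as the set optimised it, each molecule on its own. The set assigned the saddle point to this reaction with a trained classifier and reports no path followed from it at a DFT level. Bond orders (Wiberg, IAO basis) and IAO charges are ours, at B3LYP-D3(BJ)/def2-SVP on the set's geometries.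

The geometry comes next: the calculation gives C6-H3 at 1.29 Å and C9-H5 at 1.61 Å and H3-C3 at 1.49 Å and H5-C5 at 1.23 Å at the transition state. The bond orders sort the four bonds into two pairs. For the forming pair, the bond order of C9-H5 at the transition state, 0.28, is smaller than that of C6-H3, 0.59. For the breaking pair, the bond order of H3-C3 at the transition state, 0.35, is smaller than that of H5-C5, 0.66. On how far each bond to H3 has come: C6-H3 has made 62% of its change in bond order at the transition state, and H3-C3 has made 62% of its change in bond order. For the bonds to H5, C9-H5 has made 31% of its change in bond order, and H5-C5 has made 32% of its change in bond order. Over all four, the four forming and breaking bonds have made 47% of their change in bond order on average. The two carbon-carbon bonds of the ring show a C3-C5 bond order of 1.24 and a C6-C9 bond order of 1.30.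

Now the energies. The calculation gives a barrier above the separate reactants that comes to 54.7 kcal/mol. Between the two sides it gives a reaction energy of -4.9 kcal/mol. For the back reaction it gives a reverse barrier of 59.6 kcal/mol above the separate products.

The verdicts, item by item. On the barrier: the blind forecast of 48.0 kcal/mol for the barrier came out 6.7 kcal/mol too low. On the position of the transition state: the blind forecast that the transition state would be central holds: the transition state is central. On the forming bond to H5: the blind forecast of 1.45 Å for C9-H5 at the transition state came out 0.16 Å too short. On the breaking bond to H5: the forecast of 1.32 Å for H5-C5 came out 0.09 Å too long, which counts as a hit.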